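I start with what sits on the reacting atoms in `O=[C:4]=[CH2:2].FC[C:5]#[CH:9]>>O=[C:4]1[CH2:2][C:5](CF)=[CH:9]1`. On the ketene `[CH2:2]=[C:4]=O`, C4 is the central carbon: it carries the oxygen by a double bond on one side and C2 by a double bond on the other, and it has no hydrogen. C2 is a plain methylene end with two hydrogens and nothing else on it. On the alkyne `[CH:9]#[C:5]CF`, C9 is the terminal carbon with its one hydrogen, and C5 is the inner carbon, which carries the fluoromethyl group. The fluorine itself stands on the carbon next to C5, so it is bonded to none of the four atoms that react.

Which end meets which? The product `O=[C:4]1[CH:9]=[C:5](CF)[CH2:2]1` settles that as drawn. In it C4 is bonded to C9, and C2 is bonded to C5. Reading round the ring gives C4, C2, C5, C9 and back to C4, a four-membered ring with the carbonyl carbon C4 as one of its corners. So the carbon with the fluoromethyl group ends up next to the methylene carbon C2, and the carbon with the hydrogen ends up next to the carbonyl carbon C4. The ring double bond runs between C5 and C9, what remains of the triple bond, and C2 is the saturated ring carbon between C4 and C5. C4 keeps its oxygen, C2 keeps its two hydrogens, and C9 keeps its one. Nothing leaves: every atom of both partners is in the product, and the fluoromethyl group comes through untouched. How high is the pass from the two partners to the ring?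

No structure was relaxed in a solvent: each number there rests on single points at the gas-phase geometries and is set against the gas phase; energies are electronic, at B3LYP-D3(BJ)/def2-SVP, the barrier counted from the complex of the two partners; 0.5 kcal/mol or less counts as about the same. The new bonds of this step are C2-C5 and C4-C9, both between carbons. The calculation arrives at a barrier of 27.9 kcal/mol in the gas phase for this step. The conductor-like model lowers the barrier by 2.1 kcal/mol in acetonitrile and lowers it by 1.1 kcal/mol in toluene. SMD lowers the barrier by 2.9 kcal/mol in acetonitrile and lowers it by 2.3 kcal/mol in toluene. Between the conductor-like model and SMD the barrier differs most for toluene: by 1.2 kcal/mol, SMD's being the lower. The charges are IAO charges. The labelled atoms are C2 and C4 of the ketene and C5 and C9 of the alkyne: C2-C5 and C4-C9 form, C2-C4 drops to a single bond and C9-C5 drops to a double bond. Signs aside, the labelled atoms bear 0.18 e less charge at the transition state than at the reactant end of the path. Of every 100 steps computed alike whose labelled atoms bear over 0.10 e less charge, signs aside, at the transition state, acetonitrile in the conductor-like model lowers the barrier in 31, leaves it about the same in 35 and raises it in 34: this step is one of the 31 with the lower barrier; in SMD acetonitrile lowers this step's barrier.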